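`COC(OC)[C@H](C)[c:8]1[n:5][s:4][c:7](=O)[o:2]1>>COC(OC)[C@H](C)[C:8]#[N+:5][S-:4].O=[C:7]=[O:2]`

`C[C@H](C[Si](C)(C)C)[c:8]1[n:5][s:4][c:7](=O)[o:2]1>>C[C@H](C[Si](C)(C)C)[C:8]#[N+:5][S-:4].O=[C:7]=[O:2]`

One class holds both reactions shown: taken from left to right as drawn, either one is a loss of carbon dioxide from a 1,3,4-oxathiazol-2-one to a nitrile sulfide.

The dimethoxymethyl member and the (trimethylsilyl)methyl member share one core: on the left-hand side stands a single molecule with a five-membered ring of C8, N5, S4, C7 and O2, a carbonyl oxygen outside the ring on C7, and a branched side chain on C8. On the right-hand side stand two molecules: an open nitrile sulfide holding the chain of C8, N5 and S4, and carbon dioxide, made up of C7, O2 and the carbonyl oxygen. For both members, C8-O2 breaks and S4-C7 breaks, and the ring is gone. No pair of atoms is newly joined on the right-hand side. C7-O2 rises to a double bond. C8-N5 is drawn as a triple bond there, with a formal positive charge on N5 and a formal negative charge on S4. The one group that is changed is a dimethoxymethyl group in the first member and a (trimethylsilyl)methyl group in the second. On both sides of each reaction it stands on the carbon bonded to C8, one atom removed from C8 itself.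

Lower means more negative or less positive, and a lower member is named only where the two differ by more than 1.0 kcal/mol; either member's reaction energy is a difference between the separate, relaxed molecules of the two sides: right-hand side less left-hand side; the four reaction energies are electronic energies, computed at B3LYP-D3(BJ)/def2-SVP; the structures of reactants and products were optimised once, in the gas phase, and both media use them.

The dimethoxymethyl member has a reaction energy of 15.2 kcal/mol in the gas phase, the (trimethylsilyl)methyl member one of 16.3 kcal/mol: the dimethoxymethyl member is lower in reaction energy by 1.1 kcal/mol.

The reaction energies in a conductor-like polarizable continuum model of toluene are 14.1 kcal/mol (the dimethoxymethyl member) and 14.7 kcal/mol (the (trimethylsilyl)methyl member): too close to call, the difference being 0.6 kcal/mol.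

The difference, the (trimethylsilyl)methyl member's reaction energy less the dimethoxymethyl member's, is itself a reaction energy: that of a formal exchange, the (trimethylsilyl)methyl member's reaction run forwards and the dimethoxymethyl member's run backwards.

The step from the gas phase to the conductor-like model of toluene changes the reaction energy of the dimethoxymethyl member by -1.1 kcal/mol and that of the (trimethylsilyl)methyl member by -1.6 kcal/mol; the difference was +1.1 kcal/mol and becomes +0.6 kcal/mol: a change of 0.5 kcal/mol.

From 157 reactions of this class 189 pairs were formed and counted: a pair's difference changes by a median of 0.2 kcal/mol, against 1.2 kcal/mol for a reaction energy alone, both as sizes; in eight pairs out of ten the change is 0.4 kcal/mol or less; a lower member can be named in the gas phase in 50 pairs: in the conductor-like model of toluene the same member is lower in 37, the other in none, and the call is too close in 13; that count includes this pair.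

On a further pair from this class, estimate the difference in the conductor-like model of toluene by the one in the gas phase; eight times out of ten the two lie within 0.4 kcal/mol; in 37 of the 50 ranked pairs the lower member stays the same; the 0.2 kcal/mol of a difference compares with 1.2 kcal/mol for a reaction energy on its own: at least double; what is measured is the change of medium, not the error of the continuum model.

In this pair the difference changes by 0.5 kcal/mol, outside the rule's 0.4 kcal/mol; the ranking that can be given in the gas phase, with the dimethoxymethyl member lower, is too close to call in the conductor-like model of toluene.

How often such an estimate holds was counted on some computed cases of the class; for further cases it may hold less often.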